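Notes to self, bonds to make and break, by label, for this one: `C1CC([C:4](/[CH:3]=[CH:1]\[CH:6]=[CH2:9])=[O:5])C1>>C1CC([C:4]2=[CH:3][CH:1]=[CH:6][CH2:9][O:5]2)C1`. As drawn, from left to right, this step is a 6 pi electrocyclic ring closure.

Start with the chain in the reactant, `[CH2:9]=[CH:6]/[CH:1]=[CH:3]\[C:4](=[O:5])C1CCC1`, a conjugated dienone. O5 is a carbonyl oxygen, doubly bonded to C4 and bearing nothing else. C4 is the ketone carbon: besides O5 it bears C3 and a cyclobutyl group, attached through the one methine carbon of that ring. C3 and C1 share a double bond, each with one hydrogen, and the drawing has C4 and C6 cis across it. C1 is singly bonded to C6. C6 and C9 share the other carbon-carbon double bond: C6 carries one hydrogen, and C9 is the terminal methylene with two. Read from O5 to C9, that is six atoms in a row, three double bonds alternating with two single bonds, and O5 and C9 are the two ends of the row. The molecule is neutral, with no formal charge anywhere.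

Now the changes. C9-O5 forms: it is the one new bond, and it joins the two ends of the row. No bond between these atoms breaks outright. The other five bonds of the row change order. C6-C1 rises to a double bond, and C3-C4 rises to a double bond. C9-C6 drops to a single bond, C1-C3 drops to a single bond, and C4-O5 drops to a single bond. No hydrogen changes its atom. The cyclobutyl group has no bond among the changes, and its four-membered ring stays as drawn.

The product, `[CH:1]1=[CH:6][CH2:9][O:5][C:4](C2CCC2)=[CH:3]1`, is new by one six-membered ring of one oxygen and five carbons. Its O5 is an ether oxygen between C4 and C9, its C9 is a methylene, and its C4 bears the cyclobutyl group on a ring double bond; C3, C1 and C6 each keep one hydrogen.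

B3LYP-D3(BJ)/def2-SVP for energies, geometries and harmonic frequencies alike, an ideal gas at 298.15 K and 1 atm; in this class one molecule passes through the saddle point, and barriers count from the reactant at its lowest located minimum. Added here are the changes in zero-point energy and thermal enthalpy and the entropy term, which is minus the temperature times the change in entropy. In electronic energy 20.9 kcal/mol, in free energy 22.5 kcal/mol: this reaction's correction comes to +1.6 kcal/mol. The entropy term alone comes to +2.4 kcal/mol: a single molecule keeps its translation and nearly all its rotation on the way to the saddle point. 173 reactions of the class are counted: their median correction is +0.8 kcal/mol, and four of five run from 0.0 kcal/mol to +1.3 kcal/mol; here it lies over that range. What to try on a further reaction of the class: add 0.8 kcal/mol, allow a margin of 0.8 kcal/mol; at least four cases in five stayed inside that. Here: 20.9 kcal/mol plus 0.8 kcal/mol makes 21.7 kcal/mol, against 22.5 kcal/mol computed: 0.8 kcal/mol apart, inside the margin; the margin is the longer of that range's two sides from the median, so a reaction beyond the end nearer the median can still lie inside it.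

How often such an estimate holds was counted on some computed cases of the class; for further cases it may hold less often.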